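Ring to keep in view: the five reacting atoms at the transition state, where every bond change of this step happens. The reaction as drawn: `CC(C)[C:7]#[N+:6][O-:3].C/[CH:5]=[CH:8]/CO>>CC(C)[C:7]1=[N:6][O:3][C@H:5](C)[C@H:8]1CO`.

On the left stands a nitrile oxide: an isopropyl group on C7, a triple bond from C7 to N6, a single bond from N6 to O3. N6 carries a formal plus charge and O3 a formal minus charge. Its partner is an alkene with the double bond C5-C8, drawn trans: C5 bears a methyl group and C8 a hydroxymethyl group. So the chain C7, N6, O3 brings three atoms, the alkene brings two, and three plus two gives the five reacting atoms.

Now the ends of the chain. C7 and O3 each need a new partner, while N6 in the middle gets none. Which end goes where? The drawn product says it: O3 is bonded to C5, the carbon with the methyl group, and C7 to C8, the carbon with the hydroxymethyl group. Two bonds form, C7-C8 and O3-C5, and nothing breaks outright. C7-N6 drops to a double bond and C8-C5 drops to a single bond. N6-O3 is drawn single on both sides.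

Check the product atom by atom. It is a five-membered ring. C7 keeps the isopropyl group and has a double bond to N6 and a new bond to C8. O3 has two single bonds, to N6 and to C5. N6 and O3 are neutral as drawn, so the formal charges are gone. C5 and C8 are stereocentres, and the hydroxyl group keeps its bonds as drawn. The calculation treats all of this as one step, with one saddle point between the complex of the two partners and the product.

No structure was relaxed in a solvent: each number there rests on single points at the gas-phase geometries and is set against the gas phase; energies are electronic, at B3LYP-D3(BJ)/def2-SVP, the barrier counted from the complex of the two partners; 0.5 kcal/mol or less counts as about the same. The calculation finds a barrier of 18.2 kcal/mol in the gas phase for this ring closure. The isopropyl group stays on C7 and the methyl group on C5 in reactant and product alike. With the conductor-like model, acetonitrile raises the barrier by 0.2 kcal/mol; toluene raises it by 0.1 kcal/mol: both count as about the same as in the gas phase. With SMD, acetonitrile raises the barrier by 0.6 kcal/mol; toluene raises it by 0.9 kcal/mol. Between the conductor-like model and SMD the barrier differs most for toluene: by 0.8 kcal/mol, SMD's being the higher. By charge is meant the IAO charge. The labelled atoms are C7, N6 and O3 of the nitrile oxide and C5 and C8 of the alkene: at them C7-C8 and O3-C5 form, C7-N6 drops to a double bond and C8-C5 drops to a single bond. Signs aside, the labelled atoms bear 0.13 e less charge at the transition state than at the reactant end of the path. Of every 100 steps computed alike whose labelled atoms bear over 0.10 e less charge, signs aside, at the transition state, acetonitrile in the conductor-like model lowers the barrier in 31, leaves it about the same in 37 and raises it in 32: this step is one of the 37 with about the same barrier; in SMD acetonitrile raises this step's barrier.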